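Bonds to make and break, all read off this drawing: `O=c1o[cH:7][cH:9][cH:6][cH:3]1.COB(OC)/[CH:4]=[CH:2]/C>>COB(OC)[C@@H:4]1[C@@H:7]2OC(=O)[C@@H:3]([CH:6]=[CH:9]2)[C@H:2]1C`. As drawn, from left to right, this step is a Diels-Alder reaction of a 2-pyrone with an alkene.

New on the product side are C3-C2 and C7-C4: two carbon-carbon single bonds, each joining a ring carbon of the pyrone to an alkene carbon. No connection between atoms is lost; what goes are double bonds. Written with alternating bonds, the pyrone has its double bonds at C3-C6 and C9-C7, with C6-C9 as the single bond between them. On the product side, C3-C6 drops to a single bond, C9-C7 drops to a single bond and C6-C9 rises to a double bond. In the alkene, C2-C4 drops to a single bond.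

Now the molecules. The pyrone is a six-membered ring: a ring oxygen, a carbonyl carbon beside it, and four carbons with one hydrogen each, in the order C3, C6, C9, C7. C3 is attached to the carbonyl carbon and C7 to the ring oxygen. The partner is a trans alkene: C4 carries a boron atom with two methoxy groups, C2 carries a methyl group, and each has one hydrogen.

The product is one bicyclic lactone with C3 and C7 as bridgeheads. Three bridges join them: C2-C4, C6-C9, and the carbonyl carbon with the ring oxygen. The boron-bearing C4 is bonded to C7, the carbon that carries the ring oxygen, and the methyl-bearing C2 is bonded to C3. C2, C3, C4 and C7 all carry stereo marks in the drawing.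

The geometries come from B3LYP-D3(BJ)/def2-SVP and stay the same at both levels; each reaction energy is taken between the separate, relaxed molecules of the two sides; electronic energies in the gas phase are used throughout. At M06-2X/def2-TZVP this step's reaction energy is -22.8 kcal/mol; at ωB97M-V/def2-TZVP it is -26.9 kcal/mol: a shift of -4.1 kcal/mol. For this class (317 counted steps), the same change of level shifts the reaction energy by -4.1 kcal/mol in the median, by -4.7 kcal/mol to -3.5 kcal/mol in eight of ten; this step, one of those counted, lies inside that span. With a further step of this class in hand, the reaction energy at ωB97M-V/def2-TZVP is estimated as the one at M06-2X/def2-TZVP less 4.1 kcal/mol; 0.6 kcal/mol is the margin, as far as that span reaches from the median; the margin tells how well the one level can stand in for the other in this class, not how accurate either is. Worked on this step, -22.8 kcal/mol less 4.1 kcal/mol makes -26.9 kcal/mol: the value at ωB97M-V/def2-TZVP, to the tenth.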